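`Clc1ccc([C:8]([CH:2]=[C:6]=[O:10])=[O:1])cc1.C[C:9](C(F)(F)F)=[O:4]>>C[C@@:9]1(C(F)(F)F)[O:1][C:8](c2ccc(Cl)cc2)=[CH:2][C:6](=[O:10])[O:4]1`

`CC(C)C[C:8](=[O:1])[CH:2]=[C:6]=[O:10].C[C:9](C(F)(F)F)=[O:4]>>CC(C)C[C:8]1=[CH:2][C:6](=[O:10])[O:4][C@@:9](C)(C(F)(F)F)[O:1]1`

Taken from left to right as drawn, the one reaction is a [4+2] cycloaddition of an alpha-oxoketene with a carbonyl compound to a 1,3-dioxin-4-one and so is the other.

Both reactions share one left-hand molecule, `C[C:9](=[O:4])C(F)(F)F`, in which C9 carries a methyl group and a trifluoromethyl group and is double-bonded to O4. Both also share the reacting chain of the other left-hand molecule: O1 is double-bonded to C8, C8 is single-bonded to C2, C2 is double-bonded to C6, and C6 is double-bonded to O10. In the 4-chlorophenyl member that molecule is `[O:10]=[C:6]=[CH:2][C:8](=[O:1])c1ccc(Cl)cc1`, in the isobutyl member `CC(C)C[C:8](=[O:1])[CH:2]=[C:6]=[O:10]`. The right-hand side of each reaction is a single molecule with a six-membered ring: `C[C@:9]1(C(F)(F)F)[O:4][C:6](=[O:10])[CH:2]=[C:8](c2ccc(Cl)cc2)[O:1]1` in the 4-chlorophenyl member and `CC(C)C[C:8]1=[CH:2][C:6](=[O:10])[O:4][C@@:9](C)(C(F)(F)F)[O:1]1` in the isobutyl member. The ring runs from C9 through O1, C8, C2, C6 and O4 back to C9. The right-hand side has two bonds that the left-hand side lacks, O1-C9 and C6-O4, and these close the ring. O1-C8 drops to a single bond, C2-C6 drops to a single bond, C9-O4 drops to a single bond, and C8-C2 rises to a double bond. The one group changed from one member to the other stands on C8: a 4-chlorophenyl group in the 4-chlorophenyl member, an isobutyl group in the isobutyl member. On the left-hand side C8 is the carbonyl carbon of the chain; on the right-hand side it is the ring carbon between O1 and C2. On each side the group sits on an atom whose bonds change, and that atom is bonded to O1, one end of the new bond O1-C9.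

At neither level is a structure relaxed again: reactants and products stand as optimised at B3LYP-D3(BJ)/def2-SVP; lower means more negative or less positive, and a lower member is named only where the two differ by more than 1.0 kcal/mol; what is compared throughout is the electronic reaction energy in the gas phase; either member's reaction energy is a difference between the separate, relaxed molecules of the two sides: right-hand side less left-hand side.

The 4-chlorophenyl member has a reaction energy of -26.3 kcal/mol at B3LYP/def2-SVP, the isobutyl member one of -26.1 kcal/mol; the two differ by 0.2 kcal/mol: too close to call.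

Taken at B3LYP-D3(BJ)/def2-SVP, the reaction energy is -33.3 kcal/mol in the 4-chlorophenyl member's case and -34.5 kcal/mol in the isobutyl member's; the difference comes to 1.2 kcal/mol, and the lower value belongs to the isobutyl member.

On paper, the isobutyl member's reaction forwards and the 4-chlorophenyl member's backwards add up to an exchange, whose energy is the isobutyl member's reaction energy less the 4-chlorophenyl member's.

From B3LYP/def2-SVP to B3LYP-D3(BJ)/def2-SVP, -7.0 kcal/mol is the shift of the 4-chlorophenyl member's reaction energy and -8.4 kcal/mol that of the isobutyl member's; the difference reads +0.2 kcal/mol at B3LYP/def2-SVP and -1.2 kcal/mol at B3LYP-D3(BJ)/def2-SVP and so changes by 1.4 kcal/mol.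

For 824 pairs from 468 reactions of the class, a reaction energy shifts by 5.6 kcal/mol in the median, a difference by 0.5 kcal/mol (sizes only); eight in ten differences change by 1.1 kcal/mol at most; 568 pairs can be ranked at B3LYP/def2-SVP, and at B3LYP-D3(BJ)/def2-SVP the ranking is unchanged in 499, reversed in 1 and lost, as too close, in 68; this pair was itself counted.

If a further pair from the class is to be judged, no correction is applied: the difference at B3LYP/def2-SVP is taken over at B3LYP-D3(BJ)/def2-SVP, and eight times out of ten that misses by 1.1 kcal/mol or less; the ranking is kept in 499 of 568 ranked pairs; the 0.5 kcal/mol of a difference compares with 5.6 kcal/mol for a reaction energy on its own: at least double; the accuracy of either level is not what these counts test.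

The rule, applied to this pair, misses by 1.4 kcal/mol, outside the 1.1 kcal/mol allowed; and a ranking is possible at B3LYP-D3(BJ)/def2-SVP (the isobutyl member lower) but not at B3LYP/def2-SVP.

How often such an estimate holds was counted on some computed cases of the class; for further cases it may hold less often.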